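On the board we have `C=C/[CH:5]=[N+:7](\C)[CH2-:3].C/[CH:2]=[CH:1]\CC#N>>C=C[C@@H:5]1[N:7](C)[CH2:3][C@H:2](C)[C@@H:1]1CC#N`, and two bonds have to be made in it, C5-C1 and C3-C2, while C5-N7 and C1-C2 each drop to a single bond. The product ring holds five atoms: N7, C3, C2, C1 and C5. Now let us change one group and leave everything else alone. C5 carries a vinyl group in `C=C/[CH:5]=[N+:7](/[CH2-:3])C`, and a methyl group stands there in `[CH2-:3]/[N+:7](C)=[CH:5]/C`; the partner `C/[CH:2]=[CH:1]\CC#N` stays as it is. The varied group therefore sits directly on an atom that gains a new bond, and C3-C2 forms at the opposite end of the dipole.

That leaves us with three questions on the board. What does the swap do to the barrier? Does C5-C1, the bond at the changed carbon, respond at the transition state? And does anything reach C3-C2?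

Let us settle the energy convention: unless something else is named, barriers are counted from the separated molecules and given in electronic energy, in the gas phase, at ωB97M-V/def2-TZVP//B3LYP-D3(BJ)/def2-SVP. In the calculation, from the vinyl member to the methyl member the barrier in electronic energy above the separated molecules at ωB97M-V/def2-TZVP//B3LYP-D3(BJ)/def2-SVP in the gas phase goes down by 2.1 kcal/mol, from -1.5 kcal/mol to -3.6 kcal/mol. For the same two members, the barrier in electronic energy above the separated molecules at B3LYP-D3(BJ)/def2-SVP in the gas phase for the methyl member, -7.6 kcal/mol, is lower than that for the vinyl member, -5.3 kcal/mol.

Now we open up each transition state, and for that the charges are IAO charges and the bond orders are of Wiberg's kind, in the IAO basis, at B3LYP-D3(BJ)/def2-SVP. We start at the changed carbon, with C5-C1 and the charges on the carbons around it. Here the two members are about the same in the share of its change in bond order that C5-C1 has made, the charge on C5, the charge on C1 and the charge on C2, all at the transition state.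

Next we turn to C3-C2, at the opposite end. The share of its change in bond order that C3-C2 has made at the transition state of the vinyl member, 32%, is larger than that at the transition state of the methyl member, 22%. Within the methyl member, C3-C2 and C5-C1 are about equally far along at the transition state of the methyl member. Where on the path do we stand with these structures? The transition state is early in both members.

Where does the step end for each member? Across the whole step, the reaction energy in electronic energy between the separate, relaxed molecules of the two sides at ωB97M-V/def2-TZVP//B3LYP-D3(BJ)/def2-SVP in the gas phase for the methyl member, -77.6 kcal/mol, is lower than that for the vinyl member, -69.9 kcal/mol.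

One atom remains for us to look at: C3, the carbon that takes up the new bond to C2. The charge on C3 at the transition state of the methyl member, -0.31 e, is more negative than that at the transition state of the vinyl member, -0.25 e. Does the charge on C3 go along with the barrier in this pair?

In this pair the lower barrier in electronic energy above the separated molecules at ωB97M-V/def2-TZVP//B3LYP-D3(BJ)/def2-SVP in the gas phase goes with the more negative charge on C3 at the transition state.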